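Faced with `COC(OC)[C:6]#[C:9][C@H:1](C)[O:4][S:7]C>>COC(OC)[C:6](=[C:9]=[CH:1]C)[S@:7](C)=[O:4]`, the forecaster thought of the lone pairs on S7 reaching for the remote alkyne carbon C6. The step drawn here, read from left to right, is a [2,3]-sigmatropic rearrangement of a propargylic sulfenate to an allenyl sulfoxide.

Start with what the drawing shows. In the reactant O4 bridges C1 and S7, and S7 also carries a methyl group. C1 carries a methyl group and a hydrogen and is bonded to C9. C9 and C6 are the two alkyne carbons, and the dimethoxymethyl group stands on C6. In the product C6-S7 is a new bond and C1-O4 is lost, so O4 stays on S7 alone, drawn with a double bond. C6, C9 and C1 then make up the allene chain, with S7 and the dimethoxymethyl group on one end and the methyl group on the other. At the transition state the reacting atoms C1, O4, S7, C6 and C9 form a ring of five atoms.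

The forecaster reasoned that the strong sulfur-oxygen double bond would pull the shift forward. It thought that losing the weak single bond between oxygen and sulfur would help as well, but it was mistaken to count that bond as lost: O4-S7 is kept and becomes the double bond, while C1-O4 breaks. Bending the alkyne toward the allene shape should cost something, but the finished allene should pay that back. The dimethoxymethyl group on C6 was thought to do little for the transition state either way. The methyl group on C1 should help slightly as C1-O4 lengthens. The forecaster inferred a figure for the barrier from these points. C1-O4 was expected to be clearly stretched beyond its normal length at the transition state. The forecaster reasoned that C6-S7 would still be long since sulfur is large. It judged that both bonds would be partly developed, and that the transition state would stand at the center of the path.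

Now the calculation. For the height of the climb, unless something else is named, barriers are counted from the reactant at its lowest located minimum and given in electronic energy, in the gas phase, at ωB97M-V/def2-TZVP//B3LYP-D3(BJ)/def2-SVP. What does a surrounding medium do? The barrier, counted from the reactant at its lowest located minimum, moves by 0.8 kcal/mol on the way from the gas phase into the SMD (solvation model based on density) continuum model of acetonitrile, at B3LYP-D3(BJ)/def2-SVP, in electronic energy: the two values count as about the same. Next, the barrier, counted from the reactant at its lowest located minimum, moves by 0.1 kcal/mol on the way from the gas phase into the SMD (solvation model based on density) continuum model of toluene, at B3LYP-D3(BJ)/def2-SVP, in electronic energy: the two values count as about the same. And how high is the climb across the methods? Keeping the structures of the saddle point and of the minima on both sides as B3LYP-D3(BJ)/def2-SVP gave them, the barrier in electronic energy above the reactant at its lowest located minimum in the gas phase is 18.1 kcal/mol at B3LYP-D3(BJ)/def2-SVP, 19.7 kcal/mol at B3LYP/6-31G(d), 19.6 kcal/mol at M06-2X/def2-TZVP, 17.5 kcal/mol at ωB97X-D/def2-TZVP and 17.0 kcal/mol at ωB97M-V/def2-TZVP. The blind forecast of 19.0 kcal/mol for the barrier in electronic energy above the reactant at its lowest located minimum at ωB97M-V/def2-TZVP//B3LYP-D3(BJ)/def2-SVP in the gas phase was 2.0 kcal/mol too high, which counts as a hit. Between the two ends of the step the calculation has a reaction energy that comes to -3.7 kcal/mol in electronic energy between the reactant and the product, each at its lowest located minimum at ωB97M-V/def2-TZVP//B3LYP-D3(BJ)/def2-SVP in the gas phase.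

Turn to the geometry, beginning with the bond that breaks. The optimised structures have a C1-O4 distance of 1.44 Å at the reactant end of the path and a C1-O4 distance of 1.74 Å at the transition state. On the stretch of that bond, the forecast of 2.05 Å for C1-O4 was 0.31 Å too long. For the new bond, the path has a C6-S7 distance of 1.86 Å at the product end of the path and a C6-S7 distance of 2.10 Å at the transition state. The forecast of 2.45 Å for C6-S7 was 0.35 Å too long.

What about the electrons in these bonds? Charges are IAO charges and bond orders are Wiberg bond orders in the IAO basis, at B3LYP-D3(BJ)/def2-SVP. The two reacting bonds stand at C6-S7 with a bond order of 0.53 at the transition state and C1-O4 with a bond order of 0.57. Along the rest of the ring the calculation has C9-C1 with a bond order of 1.30, O4-S7 with a bond order of 1.05 and C6-C9 with a bond order of 2.21. Sulfur carries a charge of 0.32 e on S7 at the reactant end of the path and a charge of 0.76 e on S7 at the transition state. Its oxygen partner carries a charge of -0.50 e on O4 at the reactant end of the path and a charge of -0.64 e on O4 at the transition state.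

How far have the bonds come at the saddle point? C6-S7 has covered 68% of the way to its product bond order, and C1-O4 has covered 39% of the way to its product bond order. C6-S7 is further along than C1-O4 at the transition state. The two forming and breaking bonds have made 54% of their change in bond order on average at the transition state, with a synchronicity of 0.73 at the transition state. The blind forecast that the transition state would be central holds: this is a central transition state.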